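`CO[C:9]([O:2][CH2:7][C:6](C=O)=[CH2:8])=[CH2:5]`

Notes for later. C9 carries a methoxy group and O2, and it has a double bond to the methylene end C5. O2 links C9 to the methylene C7. C7 is bonded to C6, and C6 bears an aldehyde group and the methylene end C8. As drawn: `CO[C:9]([O:2][CH2:7][C:6](C=O)=[CH2:8])=[CH2:5]>>CO[C:9](=[O:2])[CH2:5][CH2:8][C:6](C=O)=[CH2:7]`.

As drawn, from left to right, this step is a Claisen-type [3,3]-sigmatropic rearrangement of an allyl vinyl or allyl aryl ether, sulfide or amine.

Reading the drawing: C5-C8 forms and O2-C7 breaks. C9-O2 rises to a double bond and C5-C9 drops to a single bond. On the other side, C6-C8 drops to a single bond and C7-C6 rises to a double bond. The reacting atoms form a ring of six atoms, and at the saddle point that ring is a boat.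

How high should the barrier be from the structures alone? The forecaster reasoned that the methoxy group on C9 would lower the barrier against a bare allyl vinyl ether. It reasoned that a boat should cost more than a chair. It thought the eclipsed arrangement of the reacting termini would bring extra contact between C9 and C6. And how far down should the step go? The forecaster expected a clearly downhill step. It reasoned that a weak carbon-oxygen single bond and the double bond at C9 would be traded for an ester group and a new carbon-carbon single bond. It assumed that the aldehyde would stay conjugated with the allyl double bond on both sides.

Over to the calculation. What follows is electronic energy at ωB97M-V/def2-TZVP on geometries from B3LYP-D3(BJ)/def2-SVP in the gas phase wherever nothing else is named, with each barrier counted from the reactant at its lowest located minimum. For the boat saddle point the calculation gives a barrier of 22.0 kcal/mol in electronic energy above the reactant at its lowest located minimum at ωB97M-V/def2-TZVP//B3LYP-D3(BJ)/def2-SVP in the gas phase. The blind forecast of 29.0 kcal/mol for the barrier in electronic energy above the reactant at its lowest located minimum at ωB97M-V/def2-TZVP//B3LYP-D3(BJ)/def2-SVP in the gas phase came out 7.0 kcal/mol too high. The path also has a starting point of its own, the minimum at its reactant end, and from there the calculation has a barrier of 19.0 kcal/mol in electronic energy above the minimum at the reactant end of the path at ωB97M-V/def2-TZVP//B3LYP-D3(BJ)/def2-SVP in the gas phase.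

Next, the level of theory. On the geometries optimised at B3LYP-D3(BJ)/def2-SVP, the saddle point's and those of the minima on both sides, the barrier in electronic energy above the reactant at its lowest located minimum in the gas phase comes to 16.4 kcal/mol at B3LYP-D3(BJ)/def2-SVP, 18.5 kcal/mol at B3LYP/6-31G(d), 17.2 kcal/mol at B3LYP-D3(BJ)/def2-TZVP, 22.9 kcal/mol at M06-2X/def2-TZVP and 22.0 kcal/mol at ωB97M-V/def2-TZVP. Three of these are worth writing down as shifts against the level of the geometries. To begin with, in electronic energy in the gas phase, the change from B3LYP-D3(BJ)/def2-SVP to B3LYP/6-31G(d)//B3LYP-D3(BJ)/def2-SVP raises the barrier, counted from the reactant at its lowest located minimum, by 2.1 kcal/mol. Next, in electronic energy in the gas phase, the change from B3LYP-D3(BJ)/def2-SVP to B3LYP-D3(BJ)/def2-TZVP//B3LYP-D3(BJ)/def2-SVP moves the barrier, counted from the reactant at its lowest located minimum, by 0.8 kcal/mol, which counts as about the same. The third of the three: in electronic energy in the gas phase, the change from B3LYP-D3(BJ)/def2-SVP to M06-2X/def2-TZVP//B3LYP-D3(BJ)/def2-SVP raises the barrier, counted from the reactant at its lowest located minimum, by 6.5 kcal/mol.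

Solvent comes last. Going from the gas phase to a conductor-like polarizable continuum model of acetonitrile at B3LYP-D3(BJ)/def2-SVP, in electronic energy, moves the barrier, counted from the reactant at its lowest located minimum, by 0.4 kcal/mol, which counts as about the same, and going from the gas phase to the SMD (solvation model based on density) continuum model of acetonitrile at B3LYP-D3(BJ)/def2-SVP, in electronic energy, moves the barrier, counted from the reactant at its lowest located minimum, by 0.6 kcal/mol, which counts as about the same. Then, going from the gas phase to a conductor-like polarizable continuum model of toluene at B3LYP-D3(BJ)/def2-SVP, in electronic energy, moves the barrier, counted from the reactant at its lowest located minimum, by 0.2 kcal/mol, which counts as about the same, and going from the gas phase to the SMD (solvation model based on density) continuum model of toluene at B3LYP-D3(BJ)/def2-SVP, in electronic energy, moves the barrier, counted from the reactant at its lowest located minimum, by 0.5 kcal/mol, which counts as about the same.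

Now where the step leads. The path has a -35.6 kcal/mol reaction energy in electronic energy between the minima at the two ends of the path at B3LYP-D3(BJ)/def2-SVP in the gas phase. The same path has a -36.4 kcal/mol reaction energy in electronic energy between the minima at the two ends of the path at ωB97M-V/def2-TZVP//B3LYP-D3(BJ)/def2-SVP in the gas phase. The separate molecules have a -38.3 kcal/mol reaction energy in electronic energy between the separate, relaxed molecules of the two sides at ωB97M-V/def2-TZVP//B3LYP-D3(BJ)/def2-SVP in the gas phase. The blind forecast of -26.0 kcal/mol for the reaction energy in electronic energy between the separate, relaxed molecules of the two sides at ωB97M-V/def2-TZVP//B3LYP-D3(BJ)/def2-SVP in the gas phase came out 12.3 kcal/mol too high.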